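In `C[N:7]=[C:2]=Nc1ncco1.C[C:3](=[O:1])[OH:5]>>C[NH:7]/[C:2](=N/c1ncco1)[O:1][C:3](C)=[O:5]` you have to make N7-H5 and C2-O1, and you have to break O5-H5. As drawn, from left to right, this step is an addition of a carboxylic acid to a carbodiimide over a ring of six, giving the O-acylisourea. Partner A is `C[N:7]=[C:2]=Nc1ncco1`, which bears C2 and N7, and partner B is `C[C:3](=[O:1])[OH:5]`, which bears O1, C3, O5 and H5.

Now look at what sits around the reacting atoms. In partner A, C2 is bonded to N7, which carries a methyl group, and to the other nitrogen. That other nitrogen carries a ring of five atoms, with one oxygen and one nitrogen in it. In partner B, H5 sits on O5, and C3 carries O1, O5 and a methyl group. Read the product and you see that N7-C2 drops to a single bond, O1-C3 drops to a single bond and C3-O5 rises to a double bond.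

What is still open? You can read none of the following off the drawing. Does the hydrogen cross from O5 to N7 on its own stretch of the path? How far has each bond come at the saddle point? How high is that point, and where does the step end?

Go to the transition state. The optimised structure has lengths of 1.32 Å for N7-H5 and 1.90 Å for C2-O1 and 1.16 Å for O5-H5 at the transition state. Compare the ends of the path: the bond that breaks began with O5-H5 measuring 0.99 Å at the reactant end of the path, and the two new bonds finish with N7-H5 measuring 1.02 Å at the product end of the path and C2-O1 measuring 1.39 Å.

How far along is each bond, then? For that you need a common scale, and charges are IAO charges and bond orders are Wiberg bond orders in the IAO basis, at B3LYP-D3(BJ)/def2-SVP. On average the three forming and breaking bonds stand at 40% of their change in bond order at the transition state, and N7-H5, C2-O1 and O5-H5 are about equally far along at the transition state. For the two new bonds, the bond order of N7-H5 at the transition state, 0.40, and that of C2-O1, 0.37, are about the same. The saddle point is central.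

And the hydrogen? Along the path N7-H5 and O5-H5 change together, and along the path the bonds change in one stage.

Does either partner hand charge to the other at this point? The calculation finds a net charge of -0.01 e on partner A at the transition state and a net charge of 0.01 e on partner B at the transition state.

Now for the height. Here the level is ωB97M-V/def2-TZVP//B3LYP-D3(BJ)/def2-SVP in the gas phase, energies are told in electronic energy and a barrier is measured from the complex of the two partners, save where something else is named. For this step you get a barrier of 16.7 kcal/mol in electronic energy above the complex of the two partners at ωB97M-V/def2-TZVP//B3LYP-D3(BJ)/def2-SVP in the gas phase.

What does it cost to bend each partner into shape, and what comes back once the two interact? The 22.2 kcal/mol of electronic energy to distort partner A, the 18.5 kcal/mol of electronic energy to distort partner B and the electronic interaction energy of -35.5 kcal/mol between them add up to the barrier of 5.2 kcal/mol in electronic energy above the separated molecules at B3LYP-D3(BJ)/def2-SVP in the gas phase.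

Where does the step end? At the close of the path stands a reaction energy of -13.3 kcal/mol in electronic energy between the minima at the two ends of the path at ωB97M-V/def2-TZVP//B3LYP-D3(BJ)/def2-SVP in the gas phase.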